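How high is the barrier of the step `CC(C)C[CH2:7][S:4][S@@:2](C(C)C)=[O:1]>>CC(C)C[CH:7]=[S:4].CC(C)[S:2][OH:1]` at each of four levels of theory, and what shift does each level bring?

The bond H7-O1 forms, and the bonds H7-C7 and S4-S2 break. In the same step C7-S4 rises to a double bond and S2-O1 drops to a single bond. The structures show where each atom starts: C7 carries H7 and is bonded to S4, S4 is bonded to S2, and S2 bears O1 and an isopropyl group. H7 thus has to pass from C7 to O1, and the molecule comes apart between S4 and S2, leaving `CC(C)CC=S` and `CC(C)SO`.

The step drawn here, read from left to right, is a syn elimination of a thiosulfinate over five centres, giving a thiocarbonyl compound and a sulfenic acid.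

At the saddle point the reacting atoms H7, C7, S4, S2 and O1 form a ring of five atoms. The saddle point and the minima on both sides were optimised at B3LYP-D3(BJ)/def2-SVP in gas phase, and every other level here is a single point on those structures. How high is the barrier at the geometry's own level, and what does each single point give in its place?

For this answer, unless something else is named, barriers are counted from the reactant at its lowest located minimum and given in electronic energy, in the gas phase, at B3LYP-D3(BJ)/def2-SVP. The step has a barrier of 17.6 kcal/mol at B3LYP-D3(BJ)/def2-SVP in the gas phase, in electronic energy, above the reactant at its lowest located minimum. Between its two sides the calculation finds a 17.1 kcal/mol reaction energy at B3LYP-D3(BJ)/def2-SVP in the gas phase, in electronic energy, between the separate, relaxed molecules of the two sides.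

The first single point keeps the functional of the geometry's level and changes the basis set. What does the step cost there? The answer is a barrier of 21.1 kcal/mol at B3LYP-D3(BJ)/6-31G(d)//B3LYP-D3(BJ)/def2-SVP in the gas phase, in electronic energy, above the reactant at its lowest located minimum, and the two sides are separated by an 18.9 kcal/mol reaction energy at B3LYP-D3(BJ)/6-31G(d)//B3LYP-D3(BJ)/def2-SVP in the gas phase, in electronic energy, between the separate, relaxed molecules of the two sides. Set against B3LYP-D3(BJ)/def2-SVP, B3LYP-D3(BJ)/6-31G(d)//B3LYP-D3(BJ)/def2-SVP raises the barrier, counted from the reactant at its lowest located minimum, by 3.5 kcal/mol; both barriers are in electronic energy in the gas phase.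

The second single point keeps the basis set of the geometry's level and changes the functional. Here the step has a barrier of 20.4 kcal/mol at ωB97X-D/def2-SVP//B3LYP-D3(BJ)/def2-SVP in the gas phase, in electronic energy, above the reactant at its lowest located minimum, and its two sides are separated by a 13.6 kcal/mol reaction energy at ωB97X-D/def2-SVP//B3LYP-D3(BJ)/def2-SVP in the gas phase, in electronic energy, between the separate, relaxed molecules of the two sides. Set against B3LYP-D3(BJ)/def2-SVP, ωB97X-D/def2-SVP//B3LYP-D3(BJ)/def2-SVP raises the barrier, counted from the reactant at its lowest located minimum, by 2.8 kcal/mol; both barriers are in electronic energy in the gas phase.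

The third single point changes both the functional and the basis set. What stands there for the same saddle point? The step has a barrier of 21.1 kcal/mol at M06-2X/6-311+G(d,p)//B3LYP-D3(BJ)/def2-SVP in the gas phase, in electronic energy, above the reactant at its lowest located minimum, and its two sides are separated by a 10.6 kcal/mol reaction energy at M06-2X/6-311+G(d,p)//B3LYP-D3(BJ)/def2-SVP in the gas phase, in electronic energy, between the separate, relaxed molecules of the two sides. Set against B3LYP-D3(BJ)/def2-SVP, M06-2X/6-311+G(d,p)//B3LYP-D3(BJ)/def2-SVP raises the barrier, counted from the reactant at its lowest located minimum, by 3.5 kcal/mol; both barriers are in electronic energy in the gas phase. Outside that comparison, for steps of this kind the more reliable ωB97M-V/def2-TZVP puts the reaction energy about 10 kcal/mol higher than M06-2X/6-311+G(d,p) does, which would make it about +21 kcal/mol for this step. ωB97M-V/def2-TZVP also gives this step a barrier of 27.4 kcal/mol.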